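`Cl[C:9]#[N+:4][N-:3]c1ccccc1.CS[C:7]#[CH:2]>>CS[c:7]1[n:3](-c2ccccc2)[n:4][c:9](Cl)[cH:2]1`

`Cl[C:9]#[N+:4][N-:3]c1ccccc1.C[C:7]#[CH:2]>>C[c:7]1[n:3](-c2ccccc2)[n:4][c:9](Cl)[cH:2]1`

One class holds both reactions shown: taken from left to right as drawn, either one is a 1,3-dipolar cycloaddition of a nitrile imine to an alkyne.

One group separates the two: the methylthio member has a methylthio group on C7, bound through its sulfur, and the methyl member has a methyl group there. On the left-hand side of each reaction stand two molecules. One is the same in both members, the nitrile imine: chlorine on C9, a triple bond between C9 and N4, then N4 joined to N3, with a formal positive charge on N4, a formal negative charge on N3 and a phenyl group on N3. The other is a terminal alkyne, with a triple bond between C2 and C7, hydrogen on C2 and the varied group on C7. On the right-hand side of each stands one molecule, a five-membered ring running C7, N3, N4, C9, C2 and back to C7, uncharged as drawn. Two bonds form, C9-C2 and N3-C7. Gone from the drawing are the two triple bonds and the formal charges, and each of those atom pairs remains linked inside the ring. The varied group sits directly on C7, an atom whose bonds change, on both sides: at the triple bond in the alkyne, and between N3 and C2 in the ring.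

A difference of 1.0 kcal/mol or less is too close to call; above that, the lower reaction energy is the more negative or less positive one; reactants and products keep their gas-phase structures, and the solvent model is applied to these in a single-point calculation; one definition serves both members: right-hand side less left-hand side, taken between the separate, relaxed molecules of the two sides; what is compared throughout is the electronic reaction energy at B3LYP-D3(BJ)/def2-SVP.

The methylthio member's reaction energy in the gas phase amounts to -112.7 kcal/mol, the methyl member's to -111.4 kcal/mol; the difference comes to 1.3 kcal/mol, and the lower value belongs to the methylthio member.

In a conductor-like polarizable continuum model of acetonitrile the methylthio member shows a reaction energy of -111.0 kcal/mol, the methyl member one of -110.9 kcal/mol; the two differ by 0.1 kcal/mol: too close to call.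

The difference, the methyl member's reaction energy less the methylthio member's, is what a formal exchange would cost or give: the methyl member's reaction forwards together with the methylthio member's backwards.

Putting the conductor-like model of acetonitrile in place of the gas phase shifts the methylthio member's reaction energy by +1.7 kcal/mol and the methyl member's by +0.5 kcal/mol; the difference reads +1.3 kcal/mol in the gas phase and +0.1 kcal/mol in the conductor-like model of acetonitrile and so changes by 1.2 kcal/mol.

Within the class (190 counted pairs from 199 reactions), by size, reaction energies shift by 1.4 kcal/mol in the median and differences change by 0.6 kcal/mol; eight in ten differences change by no more than 1.3 kcal/mol; a lower member can be named in the gas phase in 136 pairs: in the conductor-like model of acetonitrile the same member is lower in 119, the other in none, and the call is too close in 17; this pair is one of the pairs counted for the class.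

In the case of one more pair from this class, the difference in the conductor-like model of acetonitrile can be put equal to the one in the gas phase, a rule that is off by 1.3 kcal/mol or less eight times out of ten; of the 136 ranked pairs the ranking survives in 119; a difference changes by 0.6 kcal/mol in the median, a reaction energy on its own shifts by 1.4 kcal/mol: at least twice as much; agreement between the two settings is counted; the accuracy of the continuum model is a separate matter.

This pair: a change of 1.2 kcal/mol in the difference, within the 1.3 kcal/mol that covers eight pairs in ten; in the gas phase the lower reaction energy belongs to the methylthio member; in the conductor-like model of acetonitrile the call is too close.

How often such an estimate holds was counted on some computed cases of the class; for further cases it may hold less often.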